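How close can somebody come to this reaction's barrier and transition state with nothing but the drawn structures?

Let us begin with what the forecaster could see, and what it could not. It had the structures, the bonds that change, the level, the medium and the question. It had no energy, no length and no bond order from the calculation. The reaction it saw is this: `C[C:9](=[N:2][CH:8](O)[CH2:7]C)[CH3:6]>>C[C:9](/[N:2]=[CH:8]/O)=[CH2:6].C[CH3:7]`.

Read the reactant, `C[CH2:7][CH:8](O)[N:2]=[C:9](C)[CH3:6]`, atom by atom. C9 carries two methyl groups, and C6 is one of them. C9 is double-bonded to N2, N2 is bonded to C8, and C8 bears a hydroxyl group and an ethyl group, attached through C7. H6 is bonded to C6. The labels tell us what changes. C6-H6 breaks, C7-H6 forms and C8-C7 breaks. C6-C9 rises to a double bond, C9-N2 drops to a single bond and C8-N2 rises to a double bond. The reacting atoms form a ring of six atoms at the transition state: H6, C6, C9, N2, C8 and C7. The products are `C=C(C)/N=C/O` and `CC`.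

Now the forecaster's thinking. The forecaster reasoned that a strong carbon-carbon bond and a carbon-hydrogen bond would break while only one new carbon-hydrogen bond and one pi bond would be gained. It reasoned that the step would be endothermic. The forecaster thought that three features would help: the new pi bond to nitrogen, the hydroxyl lone pair next to the developing imine, and the conjugation of the product. The forecaster reasoned that hydrogen transfer to a plain alkyl carbon like C7 would be intrinsically costly. The forecaster concluded that the barrier would come out a bit below that of a pure hydrocarbon step of this type.

For the geometry, the forecaster pictured H6 roughly midway between C6 and C7. It expected a slight shift toward C6 because the reaction would be uphill and C7 unactivated, but the first of these reasons is mistaken: by Hammond's postulate, an uphill step argues for a shift toward C7. The forecaster concluded that the transition state would be central because bond making and breaking should be in balance and the endothermicity moderate.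

Now to the calculation, beginning with its convention: barriers are counted from the minimum at the reactant end of the path; unless something else is named they are given in electronic energy, in the gas phase, at M06-2X/def2-TZVP//B3LYP-D3(BJ)/def2-SVP. The two ends of the path come first, with a 12.3 kcal/mol reaction energy in electronic energy between the minima at the two ends of the path at M06-2X/def2-TZVP//B3LYP-D3(BJ)/def2-SVP in the gas phase. For the climb itself the calculation gives a barrier in electronic energy above the minimum at the reactant end of the path at M06-2X/def2-TZVP//B3LYP-D3(BJ)/def2-SVP in the gas phase that comes to 68.6 kcal/mol. The blind forecast of 47.0 kcal/mol for the barrier in electronic energy above the minimum at the reactant end of the path at M06-2X/def2-TZVP//B3LYP-D3(BJ)/def2-SVP in the gas phase lies 21.6 kcal/mol under the calculated value.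

Next, follow H6 through the ring. It starts out with C6-H6 measuring 1.10 Å at the reactant end of the path. The optimised saddle point has C6-H6 measuring 1.30 Å at the transition state; the forecast of 1.36 Å for C6-H6 is 0.06 Å longer than the calculated value and counts as a hit. The bond that receives H6 ends with C7-H6 measuring 1.10 Å at the product end of the path. At the saddle point it has C7-H6 measuring 1.51 Å at the transition state, and for this bond, the forecast of 1.47 Å for C7-H6 is 0.04 Å shorter than the calculated value and counts as a hit. For the carbon-carbon bond that breaks, the path runs from C8-C7 measuring 1.54 Å at the reactant end of the path to C8-C7 measuring 2.39 Å at the transition state.

How far has each bond come at that point? The bond orders are of Wiberg's kind, in the IAO basis and the charges are IAO charges, at B3LYP-D3(BJ)/def2-SVP. The path has a single stage. The bonds to H6 stand at a C6-H6 bond order of 0.56 at the transition state and a C7-H6 bond order of 0.37, and the carbon-carbon bond has a C8-C7 bond order of 0.33. Along the chain from C6 to C8 the structure shows a C6-C9 bond order of 1.29, a C9-N2 bond order of 1.43 and a C8-N2 bond order of 1.42. As progress, C6-H6 has covered 41% of the way to its product bond order, and C7-H6 has covered 38% of the way to its product bond order. C8-C7 has covered 66% of the way to its product bond order. The three forming and breaking bonds have made 48% of their change in bond order on average. The blind forecast that the transition state would be central holds: the saddle point is central.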